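`C[Si](C)(C)[C:6](=[CH2:9])/[C:1](Cl)=[CH:8]\[CH3:3]`

The bonds to deal with are H3-C9, which has to be made, and H3-C3, which has to be broken, in this reaction as drawn: `C[Si](C)(C)[C:6](=[CH2:9])/[C:1](Cl)=[CH:8]\[CH3:3]>>C[Si](C)(C)/[C:6]([CH3:9])=[C:1](\Cl)[CH:8]=[CH2:3]`. As drawn, from left to right, this step is a [1,5]-sigmatropic hydrogen shift.

Start with the left side. The reactant is a chain of five carbons, in the order C9, C6, C1, C8, C3. C9 is a methylene end, double-bonded to C6. C6 is joined by a single bond to C1, and C1 is double-bonded to C8. C8 carries one hydrogen and is joined by a single bond to C3. C3 is a methyl carbon, and H3 is one of its three hydrogens. So the starting material is a diene with a methyl group on one end of it.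

The right side has the same five carbons in the same order, and H3 now sits at the other end of the chain. C9 has become a methyl carbon, and C3 has become a methylene end.

Now the bookkeeping, bond by bond. H3-C9 forms. H3-C3 breaks. C3-C8 rises to a double bond. C1-C6 rises to a double bond. C8-C1 drops to a single bond. C6-C9 drops to a single bond. That makes one bond to hydrogen formed, one bond to hydrogen broken, and four carbon-carbon bonds that change their order. The product is again a diene, with its double bonds now at C1-C6 and C3-C8.

Next, what the chain carries. The two end carbons that trade the hydrogen, C3 and C9, bear nothing but hydrogens. C9 is attached to C6, and C6 bears a trimethylsilyl group. C1, the neighbouring inner carbon, bears a chlorine. C8, the inner carbon attached to C3, bears a hydrogen. Silicon and chlorine stay on their carbons throughout the step. In the product they stand on the two ends of the C1-C6 double bond, with a methyl group on C6 and a vinyl group, made up of C8 and C3, on C1.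

Energies are electronic, at B3LYP-D3(BJ)/def2-SVP in the gas phase, counted from the minimum at the reactant end of the path; how far a bond has come means the share made of its change in Wiberg bond order between the path's two ends. The barrier comes to 33.7 kcal/mol, the reaction energy to +1.8 kcal/mol. The saddle point in numbers: H3-C9 1.42 Å (bond order 0.47) and H3-C3 1.43 Å (bond order 0.46). 51%: so far, on the mean, the two forming and breaking bonds have come at the saddle point; over 508 steps of the class, computed alike, the median is 49%, and the middle eight tenths run from 47% to 51%: this step lies at the upper edge of that span, within a point of its end. Cut in two at their median reaction energy, -3.4 kcal/mol, these steps stand so: the half with the lower reaction energies has its saddle points at a median of 49%, the other half at 50%: within a point of each other: in this class the two halves do not part; this step is of the half with the higher reaction energies. Beside two other classes computed alike, from the most downhill on, each with its median reaction energy and the median of how far the bonds have come at its saddle points: an allylboration of an aldehyde, 67 steps: -36.4 kcal/mol, 38%; a retro-Diels-Alder loss of an alkene from a bicyclooctadiene to an arene, 43 steps: -10.3 kcal/mol, 50%; this step's class, 508 steps: -3.4 kcal/mol, 49%. Eight of ten or more of the steps of this step's class keep within 2 points of its median; allow for as much on a next step of the class.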